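`COC(OC)[C@@:7]1(C)[CH2:2][C:6](=O)[O:8]1`

C7 of `COC(OC)[C@@:7]1(C)[CH2:2][C:6](=O)[O:8]1` carries a methyl group and a dimethoxymethyl group, whose acetal carbon is bonded directly to it. Its ring neighbour C2 is a methylene carbon, and C2 is joined to the carbonyl carbon C6. The ring oxygen O8 links C6 back to C7. The drawn reactant contains a four-membered ring. The step yields the alkene `[CH2:2]=[C:7](C)C(OC)OC` and carbon dioxide, `O=[C:6]=[O:8]`. C2-C6 and C7-O8 break. C2-C7 rises to a double bond, and O8-C6 rises to a double bond. The carbonyl oxygen on C6 stays with that atom and ends up in carbon dioxide.

From these structures one would expect the ring to split along two opposite bonds with no intermediate on the way. The forecaster concluded that a single transition state should lie on a path that runs in one stage. The forecaster reasoned that C7-O8 would be the weaker of the two ring bonds. Its breaking should be assisted by the developing carbonyl character at C6. A fully substituted C7 should also tolerate partial positive charge better than an unsubstituted carbon could. The acetal carbon next to it should give only modest help. C7-O8 was therefore expected to stretch ahead of C2-C6. C2-C6 would follow as the alkene formed and carbon dioxide left. The forecaster argued that the loss of two sigma bonds would be only partly repaid by the forming pi bonds. The tertiary C7 should lower the barrier somewhat, and the acetal group should do little either way. The forecaster pictured C7-O8 as stretched and C2-C6 as only partly lengthened at the saddle point. The forecaster judged that such a transition state would sit in a central position on the path.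

The calculation follows the atoms from the ring at the reactant end to the two separate products, and two definitions apply from here on. Barriers are counted from the minimum at the reactant end of the path; unless something else is named they are given in electronic energy, in the gas phase, at B3LYP-D3(BJ)/def2-SVP. By bond order is meant the Wiberg bond order in the IAO basis, by charge the IAO charge.

Where do C7-O8 and C2-C6 stand on the climb? 26% into the stretch of the path in which the bonds change, the electronic energy at B3LYP-D3(BJ)/def2-SVP in the gas phase stands at 22.9 kcal/mol above the minimum at the reactant end of the path; C2-C6 is 1.56 Å long (bond order 0.89), C7-O8 is 1.95 Å long (0.59). The top of the climb comes next, with the same two ring bonds in view. 54% into that stretch the energy stands at 34.8 kcal/mol; C2-C6 is 1.76 Å long (bond order 0.59), C7-O8 is 2.20 Å long (0.17).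

Where does the transition state lie? The transition state lies at 54% of the stretch of the path in which the bonds change. The blind forecast that the transition state would be central holds: judged by how far the bond changes have come, the transition state is central.

The height of this saddle point is the next question. The calculation gives a 34.8 kcal/mol barrier in electronic energy above the minimum at the reactant end of the path at B3LYP-D3(BJ)/def2-SVP in the gas phase, beside a 39.9 kcal/mol barrier in electronic energy above the minimum at the reactant end of the path at ωB97M-V/def2-TZVP//B3LYP-D3(BJ)/def2-SVP in the gas phase. On the height, the blind forecast of 40.0 kcal/mol for the barrier in electronic energy above the minimum at the reactant end of the path at B3LYP-D3(BJ)/def2-SVP in the gas phase came out 5.2 kcal/mol too high.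

Which ring bond moves sooner? C7-O8 is half changed at 38% of the stretch of the path in which the bonds change, and C2-C6 is half changed at 60% of that stretch. At the transition state, C2-C6 is less advanced than C7-O8. As for the sequence, the blind forecast that C7-O8 would change before C2-C6 along the path holds: along the path C7-O8 changes before C2-C6.

One question remains, the shape of the whole path. The forecast that the path would run in one stage holds: the path has a single stage.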